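`O=[C:4]=[C:7](F)F.FC[C:3]#[CH:5]`

Two bonds have to be made, C7-C5 and C4-C3, and neither exists in the starting molecules. Nothing here is taken on trust. The drawing comes first: `O=[C:4]=[C:7](F)F.FC[C:3]#[CH:5]>>O=[C:4]1[C:7](F)(F)[CH:5]=[C:3]1CF`. The step drawn here, read from left to right, is a [2+2] cycloaddition of a ketene with an alkyne to a cyclobutenone.

Check the atoms one by one. In `O=[C:4]=[C:7](F)F`, C4 bears the oxygen and is double-bonded to C7, and C7 bears both fluorines. In `[CH:5]#[C:3]CF`, C3 bears the fluoromethyl group, C5 bears the hydrogen, and a triple bond joins them. The pairing is fixed by the drawing: C4 goes to C3, and C7 goes to C5. The drawn product `O=[C:4]1[C:3](CF)=[CH:5][C:7]1(F)F` has a four-membered ring. Two further changes are drawn in that ring. C7-C4 drops to a single bond. C3-C5, a triple bond on the left, stands as a double bond on the right. The oxygen stays on C4, the fluorines stay on C7, the hydrogen stays on C5, and the fluoromethyl group stays on C3.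

All of this is bookkeeping, and it says nothing of how the atoms get there. For that the calculation has to speak, and its terms need stating. Unless something else is named, an energy here is an electronic energy at B3LYP-D3(BJ)/def2-SVP in the gas phase and a barrier is counted from the complex of the two partners. For the bonds, the bond orders are of Wiberg's kind, in the IAO basis. The path runs in two stages through a single transition state, with no minimum between them.

Where on the path does that transition state lie? The transition state comes at 17% of the stretch of the path in which the bonds change. And how far have the bond changes come there? Judged by how far the bond changes have come at the transition state, 22% on average (under 40% early, over 60% late), the transition state is early; the per cent of the stretch says where it lies on the way, which is another measure. How high is this point? The calculation gives a 9.2 kcal/mol barrier above the complex of the two partners, in electronic energy at B3LYP-D3(BJ)/def2-SVP in the gas phase. Beside it stands a 12.0 kcal/mol barrier above the complex of the two partners, in electronic energy at ωB97M-V/def2-TZVP//B3LYP-D3(BJ)/def2-SVP in the gas phase.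

Which of the two new bonds has come further at the transition state? At the transition state, C4-C3 is further along than C7-C5. Do C7-C5 and C4-C3 then change together, or one after the other? Along the path C7-C5 lags behind C4-C3. By what point has each bond made half of its change? C4-C3 has made half of its change by 22% of the stretch of the path in which the bonds change, while C7-C5 has made half of its change by 62% of that stretch.

How much bond stands between C7 and C5, and between C4 and C3, further along? At 50% of the stretch of the path in which the bonds change, the electronic energy at B3LYP-D3(BJ)/def2-SVP in the gas phase is 2.3 kcal/mol above the complex of the two partners, with C7-C5 at 2.48 Å (bond order 0.37), C4-C3 at 1.56 Å (0.79). And how close do the same two pairs of atoms come to single bonds within the stretch? At 98% of that stretch the energy is -36.7 kcal/mol, with C7-C5 at 1.62 Å (bond order 0.91), C4-C3 at 1.50 Å (0.96). At 98% of that stretch the path is not yet at its end: the energy there lies 33.1 kcal/mol above the minimum at the product end of the path. The whole step has a -69.8 kcal/mol reaction energy between the minima at the two ends of the path, in electronic energy at B3LYP-D3(BJ)/def2-SVP in the gas phase.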